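Let us begin with the frontier orbital energies of the two molecules on the board, `O=C(C(F)(F)F)[C:2]#[N+:3][S-:8].C1C[C:7](=[O:9])C1>>O=C(C(F)(F)F)[C:2]1=[N:3][S:8][C:7]2(CCC2)[O:9]1`. The step drawn here, read from left to right, is a 1,3-dipolar cycloaddition of a nitrile sulfide to a carbonyl group. Partner A is `O=C([C:2]#[N+:3][S-:8])C(F)(F)F`, which bears C2, N3 and S8, and partner B is `[O:9]=[C:7]1CCC1`, which bears C7 and O9. One convention holds for the whole discussion: unless something else is named, an energy here is an electronic energy at ωB97M-V/def2-TZVP on geometries from B3LYP-D3(BJ)/def2-SVP in the gas phase and a barrier is counted from the separated molecules. Partner A offers the HOMO of partner A at -7.2 eV at B3LYP-D3(BJ)/def2-SVP and the LUMO of partner A at -3.6 eV at B3LYP-D3(BJ)/def2-SVP. Partner B offers the HOMO of partner B at -6.8 eV at B3LYP-D3(BJ)/def2-SVP and the LUMO of partner B at -0.8 eV at B3LYP-D3(BJ)/def2-SVP. Which filled orbital faces which empty one across the narrower gap? The gap from the HOMO of partner A to the LUMO of partner B at B3LYP-D3(BJ)/def2-SVP, 6.4 eV, is larger than the gap from the HOMO of partner B to the LUMO of partner A at B3LYP-D3(BJ)/def2-SVP, 3.1 eV.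

Now the structures. C2 carries the trifluoroacetyl group, and S8 is the terminal atom, bonded to N3. C7 is the carbonyl carbon of a four-membered ring, and O9 is its oxygen. Two bonds form, C2-O9 and S8-C7. The C2-N3 bond is drawn triple on the left and double on the right, and O9-C7 drops to a single bond. The product holds a five-membered ring that shares one carbon with the four-membered ring.

Do all these changes belong to a single event, and how far have they come at the saddle point? Along the path the bonds change in one stage. The optimised structure at the saddle point has C2-O9 at 1.86 Å and S8-C7 at 2.74 Å at the transition state, with a single imaginary frequency of 384i cm-1. The product end of the path has C2-O9 at 1.36 Å at the product end of the path and S8-C7 at 1.88 Å.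

To measure progress, we turn to bond orders, and the bond orders are of Wiberg's kind, in the IAO basis and the charges are IAO charges, at B3LYP-D3(BJ)/def2-SVP. The saddle point carries C2-O9 with a bond order of 0.38 at the transition state and S8-C7 with a bond order of 0.26. C2-O9 has covered 36% of the way to its product bond order, and S8-C7 has covered 28% of the way to its product bond order. The two forming bonds have made 32% of their change in bond order on average. Where does that place the structure between the two ends? The saddle point is early.

How high is the climb? The calculation gives a barrier that comes to 8.0 kcal/mol in electronic energy above the separated molecules at ωB97M-V/def2-TZVP//B3LYP-D3(BJ)/def2-SVP in the gas phase. What does it cost to bend each partner into shape? The electronic distortion energy of partner A at B3LYP-D3(BJ)/def2-SVP in the gas phase, 20.5 kcal/mol, is larger than that of partner B, 5.3 kcal/mol. Once the attraction between the bent partners enters, the 20.5 kcal/mol of electronic energy to distort partner A, the 5.3 kcal/mol of electronic energy to distort partner B and the electronic interaction energy of -20.0 kcal/mol between them add up to the barrier of 5.8 kcal/mol in electronic energy above the separated molecules at B3LYP-D3(BJ)/def2-SVP in the gas phase.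

Where does the step end? The path closes with a reaction energy that comes to -42.0 kcal/mol in electronic energy between the separate, relaxed molecules of the two sides at ωB97M-V/def2-TZVP//B3LYP-D3(BJ)/def2-SVP in the gas phase.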